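`CC(C)/[CH:6]=[S+:1]/[O-:8].C/[CH:4]=[CH:2]/c1ccco1`

C6-C4 and O8-C2 have to be made, and the double bonds C6-S1 and C4-C2 each drop to a single bond, in `CC(C)/[CH:6]=[S+:1]/[O-:8].C/[CH:4]=[CH:2]/c1ccco1>>CC(C)[C@@H:6]1[S:1][O:8][C@@H:2](c2ccco2)[C@@H:4]1C`. The step drawn here, read from left to right, is a 1,3-dipolar cycloaddition of a sulfine (a thiocarbonyl oxide) to an alkene.

What does the sulfine bring? Its carbon C6 bears one hydrogen and an isopropyl group and is joined by a double bond to S1. S1 carries the formal positive charge. O8 carries the formal negative charge and is joined to S1 by a single bond. As drawn, O8 and the isopropyl group stand trans across the C6-S1 double bond.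

What does the alkene bring? C4 and C2 are the two ends of its double bond. C4 bears a methyl group and one hydrogen. C2 bears one hydrogen and a furan ring, attached through the ring carbon next to the furan oxygen. As drawn, the methyl group and the furan ring stand trans across C4-C2. The furan ring carries no reaction label, and its bonds are drawn alike on both sides of the arrow.

Which atom meets which? C6 of the sulfine joins C4, the methyl-bearing end of the alkene, and O8 joins C2, the furan-bearing end. S1 makes no new bond, and S1-O8 is drawn as a single bond on both sides of the arrow.

What shape does the saddle point have? The reacting atoms form a ring of five atoms there, and the transition state is endo. Endo and exo go by the alkene's methyl group here, and not by its aryl group.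

What is new in the product? It has a saturated five-membered ring of C6, S1, O8, C2 and C4, with sulfur and oxygen as neighbours and both formal charges gone. C6, C4 and C2 are now stereocentres.

Both barriers are electronic energies in the gas phase, counted from the separated molecules, on geometries from B3LYP-D3(BJ)/def2-SVP. This step's barrier is 6.3 kcal/mol at B3LYP-D3(BJ)/def2-SVP and 14.4 kcal/mol at B3LYP-D3(BJ)/def2-TZVP: it moves by +8.1 kcal/mol. In its class, 423 steps computed alike, the same change comes to +9.3 kcal/mol in the median and to between +7.8 kcal/mol and +11.0 kcal/mol in eight of ten: this step lies inside that span. A next step of this class computed alike: its barrier at B3LYP-D3(BJ)/def2-SVP plus the class's median, give or take 1.7 kcal/mol, is what to expect at B3LYP-D3(BJ)/def2-TZVP: it held in eight of ten or more of these steps. Tried on this step: 15.6 kcal/mol expected, 14.4 kcal/mol found at B3LYP-D3(BJ)/def2-TZVP: off by 1.2 kcal/mol, inside the allowance.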